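Seeing only `N#Cc1cccc([N:4]=[N+:2]=[N-:1])c1.C[Se][CH:3]=[CH2:5]>>C[Se][C@H:3]1[N:1]=[N:2][N:4](c2cccc(C#N)c2)[CH2:5]1`, the forecaster reasoned that the azide would add across the carbon-carbon double bond of the vinyl selenide. The step drawn here, read from left to right, is a 1,3-dipolar cycloaddition of an azide to an alkene. Partner A is `N#Cc1cccc([N:4]=[N+:2]=[N-:1])c1`, which bears N1, N2 and N4, and partner B is `[CH2:5]=[CH:3][Se]C`, which bears C3 and C5. The azide chain runs from N4, which carries the aryl ring with its cyano group, through N2 to the terminal N1. In partner B, C3 carries the methylselanyl group and C5 is the methylene end. Two bonds form, N4-C5 and N1-C3. N4-N2 drops to a single bond, and so does C5-C3. The product holds a five-membered ring of three nitrogen atoms and two carbon atoms, with the aryl ring on N4 and the selenium group on C3.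

The forecaster reasoned that the methylselanyl group would donate into the alkene and make C5 the nucleophilic end. It reasoned that the cyano group would draw density out of the azide and, mistakenly, that this would leave N4 the electrophilic end, which in an azide is the terminal nitrogen, N1. The forecaster expected a cost in energy because the dipole would have to bend and the alkene would have to pyramidalize. It expected the two substituents to narrow the frontier gap somewhat. The forecaster judged selenium a soft and weak donor, so it expected the acceleration to stay small. The forecaster inferred its estimate of the barrier from that balance of cost and acceleration. From its mistaken premise about N4, the forecaster expected N4-C5 to carry the main interaction between nucleophile and electrophile and to be the shorter of the two forming bonds. N1-C3 should stay longer because the forecaster pictured some positive character on the selenium-bearing carbon. The forecaster judged that a concerted step releasing energy would reach its transition state early.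

In the calculation, the path has a single stage, with a single imaginary frequency of 379i cm-1 at its transition state. The frontier orbitals of the separated molecules come next. Partner A has the HOMO of partner A at -7.0 eV at B3LYP-D3(BJ)/def2-SVP and the LUMO of partner A at -1.9 eV at B3LYP-D3(BJ)/def2-SVP. Partner B has the HOMO of partner B at -5.7 eV at B3LYP-D3(BJ)/def2-SVP and the LUMO of partner B at -0.1 eV at B3LYP-D3(BJ)/def2-SVP. The gap from the HOMO of partner A to the LUMO of partner B at B3LYP-D3(BJ)/def2-SVP, 6.9 eV, is larger than the gap from the HOMO of partner B to the LUMO of partner A at B3LYP-D3(BJ)/def2-SVP, 3.8 eV.

The next question is the height of the saddle point. Unless the sentence names something else, read every energy as electronic energy at ωB97X-D/def2-TZVP on geometries from B3LYP-D3(BJ)/def2-SVP in the gas phase and every barrier as measured from the separated molecules. The climb to the saddle point comes out as a 23.1 kcal/mol barrier at ωB97X-D/def2-TZVP//B3LYP-D3(BJ)/def2-SVP in the gas phase, in electronic energy, above the separated molecules. The blind forecast of 18.0 kcal/mol for the barrier in electronic energy above the separated molecules at ωB97X-D/def2-TZVP//B3LYP-D3(BJ)/def2-SVP in the gas phase turned out 5.1 kcal/mol too low. For the whole step, the calculation gives a reaction energy of -28.8 kcal/mol at ωB97X-D/def2-TZVP//B3LYP-D3(BJ)/def2-SVP in the gas phase, in electronic energy, between the separate, relaxed molecules of the two sides.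

The geometry of the saddle point then answers the question of distances. The optimised structure there has N4-C5 at 2.12 Å at the transition state. The forecast of 2.10 Å for N4-C5 turned out 0.02 Å too short, which counts as a hit. The other new bond appears in the same structure as N1-C3 at 2.16 Å. The forecast of 2.30 Å for N1-C3 turned out 0.14 Å too long, which counts as a hit. N4-C5 at the transition state, 2.12 Å, is shorter than N1-C3, 2.16 Å. In the product ring the same two bonds stand at N4-C5 at 1.46 Å at the product end of the path and N1-C3 at 1.47 Å.

Bond orders are Wiberg bond orders in the IAO basis and charges are IAO charges, at B3LYP-D3(BJ)/def2-SVP. At the saddle point, the bond order of N4-C5 at the transition state, 0.34, and that of N1-C3, 0.36, are about the same. Among the bonds of the reactants, the saddle point has N4-N2 with a bond order of 1.37 at the transition state, C5-C3 with a bond order of 1.53 and N2-N1 with a bond order of 2.10. Along the path N1-C3 and N4-C5 change together. Next comes the motion across the saddle point. N4-C5 makes up 38% of the stretching of the two forming bonds in the imaginary mode, and N1-C3 makes up 62% of the stretching of the two forming bonds in the imaginary mode. How far have the two forming bonds come at this point? N4-C5 has made 35% of its change in bond order at the transition state, and N1-C3 has made 35% of its change in bond order. On average the two forming bonds stand at 35% of their change in bond order. As for the position of the transition state on the path, the blind forecast that the transition state would be early holds: this is an early transition state.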